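`[O:8]=[CH2:2].C=[C:6](C)[CH:1](N)[NH2:4]`

Six atoms make up the ring at the saddle point of this step: C6, C2, O8, H4, N4 and C1, in that order around the ring. Read the drawing as you would any scheme on a whiteboard. One partner is `[CH2:2]=[O:8]`. The other is `C=[C:6](C)[CH:1](N)[NH2:4]`, where C1 carries two nitrogens and is joined to the alkene carbon C6. C2-C6 forms and O8-H4 forms. C6-C1 breaks and H4-N4 breaks. C1-N4 rises to a double bond, and C2-O8 drops to a single bond. H4 ends up on the oxygen. What comes out is `C=[C:6](C)[CH2:2][OH:8]`, with C6 now joined to C2, and `[H]/[N:4]=[CH:1]\N`, with N4 doubly bound to C1.

A barrier quoted for this step is a barrier at some level, so the level has to come with it. The saddle point and the minima on both sides were optimised at B3LYP-D3(BJ)/def2-SVP. Energies at M06-2X/def2-TZVP and ωB97M-V/def2-TZVP are single points on those geometries. Three questions stand open. What does each of those two levels do to the barrier, set against the level of the optimisation? How high is the barrier at each of the three levels? And what is the reaction energy at each?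

One convention comes ahead of the energies: unless something else is named, an energy here is an electronic energy at B3LYP-D3(BJ)/def2-SVP in the gas phase, and a barrier is counted from the separated molecules. Taking the two single-point levels in turn, set against B3LYP-D3(BJ)/def2-SVP, M06-2X/def2-TZVP//B3LYP-D3(BJ)/def2-SVP raises the barrier, counted from the separated molecules, by 9.3 kcal/mol, both in electronic energy in the gas phase. For the remaining level, set against B3LYP-D3(BJ)/def2-SVP, ωB97M-V/def2-TZVP//B3LYP-D3(BJ)/def2-SVP raises the barrier, counted from the separated molecules, by 10.9 kcal/mol, both in electronic energy in the gas phase.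

As for the barrier itself, the barrier in electronic energy above the separated molecules in the gas phase, always with the saddle point and the minima on both sides as optimised at B3LYP-D3(BJ)/def2-SVP, comes to 36.7 kcal/mol at B3LYP-D3(BJ)/def2-SVP, 46.1 kcal/mol at M06-2X/def2-TZVP and 47.6 kcal/mol at ωB97M-V/def2-TZVP.

The third question concerns the two sides of the step, the starting molecules and the products. The step comes out with a -7.6 kcal/mol reaction energy in electronic energy between the separate, relaxed molecules of the two sides at B3LYP-D3(BJ)/def2-SVP in the gas phase. Next comes a -9.1 kcal/mol reaction energy in electronic energy between the separate, relaxed molecules of the two sides at M06-2X/def2-TZVP//B3LYP-D3(BJ)/def2-SVP in the gas phase. The third value is a -7.7 kcal/mol reaction energy in electronic energy between the separate, relaxed molecules of the two sides at ωB97M-V/def2-TZVP//B3LYP-D3(BJ)/def2-SVP in the gas phase.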